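The two sides, with labels on the reacting atoms: `N#CC[N:1]=[N+:3]=[N-:7].COC(OC)[CH:2]=[CH2:8]>>COC(OC)[C@@H:2]1[N:7]=[N:3][N:1](CC#N)[CH2:8]1`.

The step drawn here, read from left to right, is a 1,3-dipolar cycloaddition of an azide to an alkene.

Which groups sit at the reacting atoms? The azide is a chain of three nitrogens, and the end nitrogen N1 carries a cyanomethyl group, a methylene carbon bearing the cyano group. N3, in the middle of the chain, has the formal positive charge, and N7, at the other end, has the formal negative charge. The alkene has C2 and C8 as its two doubly bonded carbons. C2 carries a dimethoxymethyl group, one carbon with two methoxy groups on it, and C8 is a bare methylene end.

What stands on the product side? One molecule stands there, with a ring of five atoms: three nitrogens and two carbons.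

Which bonds are new? Two bonds form: N1-C8, between the nitrogen with the cyanomethyl group and the methylene end, and N7-C2, between the other end nitrogen and the carbon with the dimethoxymethyl group.

Which bonds are gone? No pair of bonded atoms comes apart. N1-N3 drops to a single bond, and C8-C2 drops to a single bond.

What else differs in the drawing? The formal charges on N3 and N7 are absent from the product, and C2 has a drawn configuration there.

In this class two molecules become one; everything here is at B3LYP-D3(BJ)/def2-SVP in the gas phase, the geometries and harmonic frequencies too; the two reaction energies told here are taken between the separate, relaxed molecules of the two sides, as the product side's energy less the reactant side's. The electronic reaction energy of this step, -34.5 kcal/mol, becomes -30.2 kcal/mol with zero-point energy: the correction amounts to +4.3 kcal/mol.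

Zero-point energy is what vibrations hold even at absolute zero; where two molecules join, part of their translation and rotation turns into new vibrations, which add to the product side's zero-point energy. Class aside, over 22,029 computed steps in which two molecules become one, none larger than 28 non-hydrogen atoms, the middle one of the corrections is +4.5 kcal/mol; four in five stay between +3.4 kcal/mol and +5.6 kcal/mol; where no class is known, add 4.5 kcal/mol to the electronic reaction energy and keep a margin of 1.1 kcal/mol. That margin comes from the classes counted, most of them cycloadditions, and holds less often outside them.

Within the class, over 636 counted steps, the correction has its median at +4.0 kcal/mol; +3.6 kcal/mol to +4.5 kcal/mol holds four of five; this step lies inside that range. The reaction energy with zero-point energy of a further step of this class is estimated by its electronic reaction energy plus 4.0 kcal/mol, the margin being 0.5 kcal/mol, as far as that range reaches from the median; the two margins come from how far the corrections scatter; the error of the level itself is in neither.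

This step by the coarser rule: -30.0 kcal/mol, against -30.2 kcal/mol from the calculation, a gap of 0.2 kcal/mol, inside that rule's margin of 1.1 kcal/mol. The class's rule yields -34.5 kcal/mol plus 4.0 kcal/mol, that is -30.5 kcal/mol, and leaves 0.3 kcal/mol to the computed -30.2 kcal/mol: inside the class's margin of 0.5 kcal/mol; on this step the rule by the count of molecules is the closer of the two.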